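The forecaster reasoned that the step is a thermal ring closure of a conjugated chain of four atoms. The drawn structures say what must happen. In the open reactant `N/[N:1]=[C:2](N)/[CH:8]=[CH:5]\N` the atoms N1, C2, C8 and C5 stand in a row, and each of N1, C2 and C5 carries an amino group. In the product `N[N:1]1[C:2](N)=[CH:8][CH:5]1N` the two ends of that row are joined, so a ring of four atoms closes. C5-N1 forms. C8-C5 drops to a single bond, C2-C8 rises to a double bond, and C2-N1 drops to a single bond.

On the height of the climb, the forecaster argued that both ends of the chain would be rich in electrons and would make poor partners for one another. It reasoned that the amino groups should hold the open chain in extended conjugation, and that giving this up would cost energy while the new bond was still weak. The forecaster concluded that the climb should lie above that of ring closures to six atoms. On the place of the saddle point along the path, the forecaster reasoned that the small ring would keep few of the conjugated contacts of the open chain, so the product should lie above the reactant. From this it inferred that the transition state would look like the product and would come late. The forecaster expected the ends of the chain to stand fairly close together at that point.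

Now the geometry. The reacting atoms form a ring of four atoms at the saddle point, where the calculation gives a C5-N1 distance of 2.12 Å at the transition state. For the closed ring it gives a C5-N1 distance of 1.56 Å at the product end of the path. The saddle point carries a single imaginary frequency of 377i cm-1, and along the path the bonds change in one stage.

How far the bonds have changed there is a matter of electronic structure; by bond order is meant the Wiberg bond order in the IAO basis, by charge the IAO charge. The calculation finds a bond order of 0.40 for C5-N1 at the transition state, and C5-N1 has covered 43% of the way to its product bond order. Along the rest of the chain it finds a bond order of 1.21 for C8-C5, a bond order of 1.38 for C2-C8 and a bond order of 1.32 for C2-N1. The charges on the two joining atoms can be read at two points. At the start the calculation has C5 with a charge of 0.02 e at the reactant end of the path and N1 with a charge of -0.33 e. At the saddle point it has C5 with a charge of 0.10 e at the transition state and N1 with a charge of -0.31 e.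

The energies need a convention: barriers are counted from the minimum at the reactant end of the path; unless something else is named they are given in electronic energy, in the gas phase, at B3LYP-D3(BJ)/def2-SVP. For the closure the calculation gives a barrier of 50.6 kcal/mol in electronic energy above the minimum at the reactant end of the path at B3LYP-D3(BJ)/def2-SVP in the gas phase. The ring itself comes with a reaction energy of 33.7 kcal/mol in electronic energy between the minima at the two ends of the path at B3LYP-D3(BJ)/def2-SVP in the gas phase.

The verdicts can then be taken item by item. On the separation of the joining atoms, the blind forecast of 2.02 Å for C5-N1 at the transition state came out 0.10 Å too short, which counts as a hit. On the place of the saddle point along the path, the blind forecast that the transition state would be late does not hold: the transition state is central. On the energy of activation, the blind forecast of 37.0 kcal/mol for the barrier in electronic energy above the minimum at the reactant end of the path at B3LYP-D3(BJ)/def2-SVP in the gas phase came out 13.6 kcal/mol too low.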